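Look at `C[C@@H]1OC[O:4][CH2:6]1` with me and read what is drawn. You have a five-membered ring holding two oxygen atoms with a methylene group between them. C6 is a ring carbon that carries two hydrogens, H6a and H6b. On one side C6 is bonded to the ring oxygen O4, on the other to the ring carbon that bears the methyl group and the second oxygen.

What has to happen? The whole change is `C[C@@H]1OC[O:4][CH2:6]1>>C[C@@H]1OC[O+:4]=[C-:6]1.[H][H]`. Both hydrogens leave the same carbon: C6-H6a breaks, C6-H6b breaks, and H6a-H6b forms, giving `[H][H]` as a separate molecule. What stays is `C[C@@H]1OC[O+:4]=[C-:6]1`, in which C6 has only two neighbours and is drawn with a negative formal charge, O4 with a positive one, and C6-O4 rises to a double bond. At the saddle point C6, H6a and H6b make up a three-membered ring of reacting atoms, and C6-O4 lies outside that ring.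

The saddle point and the minima on both sides of it were optimised at B3LYP-D3(BJ)/def2-SVP; every other level is a single point on those structures. Now the open questions for you. How high is the climb to a saddle point at which one carbon gives up two hydrogens? What does each of the other levels make of the same climb? And how costly is the product pair?

Before any energy, the convention: unless something else is named, an energy here is an electronic energy at B3LYP-D3(BJ)/def2-SVP in the gas phase, and a barrier is counted from the minimum at the reactant end of the path.

Take the barriers, level after level. In the calculation, the barrier in electronic energy above the minimum at the reactant end of the path in the gas phase, always with the saddle point and the minima on both sides as optimised at B3LYP-D3(BJ)/def2-SVP, comes to 84.2 kcal/mol at B3LYP-D3(BJ)/def2-SVP, 85.1 kcal/mol at B3LYP/def2-SVP and 87.8 kcal/mol at ωB97M-V/def2-TZVP.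

And the product side? At the geometry's own level the step has a reaction energy of 71.4 kcal/mol in electronic energy between the minima at the two ends of the path at B3LYP-D3(BJ)/def2-SVP in the gas phase. Next comes a reaction energy of 70.7 kcal/mol in electronic energy between the minima at the two ends of the path at B3LYP/def2-SVP//B3LYP-D3(BJ)/def2-SVP in the gas phase. The third level yields a reaction energy of 69.6 kcal/mol in electronic energy between the minima at the two ends of the path at ωB97M-V/def2-TZVP//B3LYP-D3(BJ)/def2-SVP in the gas phase.

Now set the barriers against the geometry's own level, in the same order. What does leaving out the D3(BJ) term do to the number? Here, in electronic energy in the gas phase, the change from B3LYP-D3(BJ)/def2-SVP to B3LYP/def2-SVP//B3LYP-D3(BJ)/def2-SVP moves the barrier, counted from the minimum at the reactant end of the path, by 0.9 kcal/mol, which counts as about the same. And for the last level, in electronic energy in the gas phase, the change from B3LYP-D3(BJ)/def2-SVP to ωB97M-V/def2-TZVP//B3LYP-D3(BJ)/def2-SVP raises the barrier, counted from the minimum at the reactant end of the path, by 3.6 kcal/mol.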